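Handed `n1c2ccc(cc2sc1SCCNC(=O)OC[CH:2]=[CH2:8])NC(C1(CC1)C#N)=O.C1CCCC([C:9]#[N+:6][O-:1])C1>>C1CCCCC1[C:9]1[CH2:8][C@H:2]([O:1][N:6]=1)COC(NCCSc1sc2c(ccc(NC(=O)C3(CC3)C#N)c2)n1)=O`, the forecaster thought first of one transition state in which both new bonds form to unequal extents. Read left to right, the step is a cycloaddition of a nitrile oxide to a terminal alkene. The forecaster saw the structures, the bonds that change, the method and the questions, but no number.

Read off the drawing, the substrate ends in a terminal alkene whose outer carbon is C8 and whose inner carbon C2 carries the oxymethyl arm of the carbamate. The cyclohexyl nitrile oxide has C9 on its ring, joined through N6 to O1. In the product C8-C9 and C2-O1 are new bonds, C8-C2 becomes single, and C9-N6 drops from triple to double. The product carries a new five-membered ring.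

The forecaster reasoned that overlap between the two carbons C8 and C9 should be the main stabilising interaction. It thought the terminal carbon should be the open end of the alkene, so C8-C9 should run ahead. It then expected C2-O1 to make less progress, since O1 would be the more electronegative and less diffuse partner. The forecaster pictured an early transition state with C2-O1 the longer of the two contacts.

The forecaster argued that a dipole high in energy and a strongly exothermic step should keep the barrier down. The forecaster judged that the alkene would be essentially unactivated. The forecaster assumed that contact with the large substrate would lower the barrier a little further.

The neural network potential OrbMol v2 produced energies and structures. The potential was built to copy ωB97M-V with def2-TZVPD. A small network taught on similar steps at the potential's target DFT level corrected geometries and energies alike. The measure is gas-phase electronic energy, from the separated molecules. Overall this step carries an energy of reaction of -55.4 kcal/mol between the separate, relaxed molecules of the two sides. For the addition itself the computation yields a barrier of 7.3 kcal/mol. The blind forecast of 10.0 kcal/mol for the barrier was 2.7 kcal/mol too high. The path began from a single starting conformer.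

Next comes the geometry, beginning with the product side. The two new bonds come out as C8-C9 at 1.50 Å at the path's product end and C2-O1 at 1.44 Å at the path's end. For the saddle point, charges and Wiberg bond orders stem from GFN2-xTB. The two new bonds carry a bond order of 0.28 for C8-C9 at the saddle point and a bond order of 0.20 for C2-O1. Alongside these stand a bond order of 1.68 for C8-C2, a bond order of 2.11 for C9-N6 and a bond order of 1.36 for N6-O1.

Now the distances between the reacting atoms. The saddle point has C8-C9 measuring 2.15 Å. The guess of 2.22 Å for C8-C9 came out 0.07 Å too long. Beside it stands C2-O1 at 2.28 Å in the transition state. The forecast of 2.40 Å for C2-O1 turned out 0.12 Å too long.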